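Given `C/[C:6](=[N:7]/[C:4]#N)[NH2:9]>>C[C:6]#[N:7].N#[C:4][NH2:9]`, with N9-C4 to be made and N7-C4 and C6-N9 to be broken, what does the barrier of this step come to in two kinds of calculation, and what can you allow for on a next step of its kind?

Sorted by what happens to the bonds, this step stands with steps that start from one molecule, from a public data set, recomputed alike, in which likewise a carbon-nitrogen bond forms, two carbon-nitrogen bonds break and a carbon-nitrogen double bond becomes a triple bond. The class takes in which changing bonds share an atom and leaves out all else in a structure; in size the members go up to 9 non-hydrogen atoms.

Let us take the structures patiently. The one reactant is acetamidine with a cyano group on its imine nitrogen. C6 is the amidine carbon: it carries a methyl group, the amino nitrogen N9 with its two hydrogens, and a double bond to N7. N7 has two neighbours, C6 and the cyano carbon C4, and C4 has a triple bond to a nitrogen that bears no label. N9 and C4 are not joined in the reactant. In this step the amino group passes from C6 to C4, and C6-N7 rises to a triple bond. At the saddle point C4, N7, C6 and N9 make a ring of four atoms. Two molecules come out. In acetonitrile, C6 now bears the methyl group and a triple bond to N7. In cyanamide, C4 now bears the amino nitrogen N9 beside its triple bond.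

Barriers from the minimum at the reactant end of the path, in electronic energy, in the gas phase, on geometries optimised at B3LYP-D3(BJ)/def2-SVP. 88.2 kcal/mol at M06-2X/def2-TZVP, 86.4 kcal/mol at ωB97M-V/def2-TZVP: this step's barrier moves by -1.8 kcal/mol between the two. Among the 36 steps of its class computed alike the median move is -1.3 kcal/mol; between -2.0 kcal/mol and -0.4 kcal/mol lie eight of ten: this step lies inside that span. Take the barrier at M06-2X/def2-TZVP of a next step computed alike and add the median of its class; the barrier at ωB97M-V/def2-TZVP should lie within 0.9 kcal/mol of that: the sum lay that near in eight of ten or more of the steps counted. This step's own barriers, 88.2 kcal/mol at M06-2X/def2-TZVP and 86.4 kcal/mol at ωB97M-V/def2-TZVP, differ by 1.8 kcal/mol; the sum with the median, 86.9 kcal/mol, is 0.5 kcal/mol off, within the allowance. This step belongs to the 36 steps counted.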